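In `C=[CH:5][O:1][C:3](=C)[NH:2]N` the oxygen O1 links two carbon atoms. One is C5, the inner carbon of a vinyl group. The other is C3, which carries a terminal methylene group through a double bond and also the nitrogen N2. N2 bears one hydrogen and an amino group.

Which bonds must change to reach `C=[C:3]=[O:1]` and `C=[CH:5][NH:2]N`? The vinyl carbon moves from oxygen to nitrogen: C5-O1 breaks and N2-C5 forms. N2-C3 breaks as well, so the molecule comes apart into two fragments. C3 keeps its methylene group and O1, and C3-O1 rises to a double bond.

What shape does the saddle point take? The atoms O1, C3, N2 and C5 are the ones that react, and at the saddle point they form a ring of four atoms. The saddle point and the minima on both sides of it were optimised at B3LYP-D3(BJ)/def2-SVP. The other two levels were applied as single points on those structures.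

How high is the barrier, and how does its value depend on the level chosen? Before any energy, the convention: the level is B3LYP-D3(BJ)/def2-SVP in the gas phase and the energies are given in electronic energy, unless something else is named; a barrier is counted from the minimum at the reactant end of the path.

What does the dispersion term contribute? Here at B3LYP-D3(BJ)/def2-SVP, in electronic energy, the D3(BJ) dispersion term moves the barrier, counted from the minimum at the reactant end of the path, by 1.0 kcal/mol, which counts as about the same.

What does the change to the second functional with its own basis set do? In this case set against B3LYP-D3(BJ)/def2-SVP, M06-2X/def2-TZVP//B3LYP-D3(BJ)/def2-SVP moves the barrier, counted from the minimum at the reactant end of the path, by 0.8 kcal/mol, which counts as about the same, both in electronic energy in the gas phase.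

Now the barriers themselves for the transfer of the vinyl group. For this step, keeping the structures of the saddle point and of the minima on both sides as B3LYP-D3(BJ)/def2-SVP gave them, the barrier in electronic energy above the minimum at the reactant end of the path in the gas phase is 56.9 kcal/mol at B3LYP-D3(BJ)/def2-SVP, 57.9 kcal/mol at B3LYP/def2-SVP and 57.8 kcal/mol at M06-2X/def2-TZVP.

What remains is the energy balance between the two ends of the path. At the level of the geometry the step has a reaction energy of 7.0 kcal/mol in electronic energy between the minima at the two ends of the path at B3LYP-D3(BJ)/def2-SVP in the gas phase. With the dispersion term left out, the computed value is a reaction energy of 7.0 kcal/mol in electronic energy between the minima at the two ends of the path at B3LYP/def2-SVP//B3LYP-D3(BJ)/def2-SVP in the gas phase. The third level yields a reaction energy of 8.5 kcal/mol in electronic energy between the minima at the two ends of the path at M06-2X/def2-TZVP//B3LYP-D3(BJ)/def2-SVP in the gas phase.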